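Groups at the reacting atoms, as drawn in `O=C[C:9](C[O:5][CH:2]=O)=[O:4]>>O=C[C:9]1([O:4][CH:2]=O)C[O:5]1`: C9 is a ketone carbon with an aldehyde group on one side and a methylene on the other, and that methylene carries O5, the alkoxy oxygen of a formate ester whose carbonyl carbon is C2. What changes in this step is this: two carbon-oxygen bonds form, a carbon-oxygen bond breaks and a carbon-oxygen double bond becomes a single bond; the class of this step holds steps that start from one molecule, taken from two public data sets and computed anew, that share one pattern of such changes with it. The class takes in which changing bonds share an atom and leaves out all else in a structure; in size the members go up to 10 non-hydrogen atoms. The reactant `O=[CH:2][O:5]C[C:9](=[O:4])C=O` is an open chain of eight non-hydrogen atoms, with the ketone and aldehyde carbonyl groups on adjacent carbons. C2 is the formyl carbon, bearing its hydrogen and its carbonyl oxygen, and O4 is the ketone oxygen on C9. Only the methylene carbon separates C9 from O5. C2-O5 breaks and C2-O4 forms, which moves the formyl group from O5 to O4. C9-O5 forms, and C9-O4 drops to a single bond. At the saddle point, C9, O4, C2 and O5 form a ring of four atoms. The product `O=[CH:2][O:4][C:9]1(C=O)C[O:5]1` has a new three-membered ring made of C9, O5 and the methylene carbon. C9 now bears O5, O4, the methylene and the aldehyde group, and O4 is now the ester oxygen between C9 and C2. Geometries from B3LYP-D3(BJ)/def2-SVP; on them electronic energies in the gas phase, barriers from the minimum at the reactant end of the path. -0.2 kcal/mol: by so much this step's barrier moves from B3LYP/def2-SVP, 61.3 kcal/mol, to B3LYP-D3(BJ)/def2-SVP, 61.1 kcal/mol. For that change the class's median is -0.2 kcal/mol over 72 steps computed alike; eight of ten lie between -0.8 kcal/mol and +0.4 kcal/mol; this step lies inside that span. A small median move, -0.2 kcal/mol: the allowance is what to mind; for a next step of this class computed alike, add the class's median to its barrier at B3LYP/def2-SVP and allow 0.6 kcal/mol either way for the barrier at B3LYP-D3(BJ)/def2-SVP: eight of ten or more of the counted steps lay inside. This step's own barriers, 61.3 kcal/mol at B3LYP/def2-SVP and 61.1 kcal/mol at B3LYP-D3(BJ)/def2-SVP, differ by 0.2 kcal/mol; adding the median gives 61.1 kcal/mol and leaves 0.0 kcal/mol: within the allowance. This step is one of the 72 steps counted.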